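`CO[C:5]1=[CH:3][C@H:9]2[O:1][C:10](=O)[C@@H:8]1[C:6](C)=[C:7]2Br>>CO[c:5]1[cH:3][cH:9][c:7](Br)[c:6](C)[cH:8]1.O=[C:10]=[O:1]`

`CO[C:5]1=[CH:3][C@@H:9]2[O:1][C:10](=O)[C@H:8]1[C:6](C)=[C:7]2OC>>CO[c:5]1[cH:3][cH:9][c:7](OC)[c:6](C)[cH:8]1.O=[C:10]=[O:1]`

The pair shown is made of two reactions of a single class: from left to right as drawn, a retro-Diels-Alder loss of carbon dioxide from the bicyclic adduct of a 2-pyrone and an alkyne each time.

The one group that changes between the two reactions stands on C7: a bromine atom in the bromo member, a methoxy group in the methoxy member. On the left-hand side of each reaction stands a single bicyclic molecule: a six-membered carbon ring of C5, C3, C9, C7, C6 and C8 with double bonds at C5-C3 and C6-C7, bridged from C8 to C9 by the carbonyl carbon C10 and the oxygen O1. On the right-hand side stand two molecules: a benzene ring on those six carbons, and carbon dioxide, made of C10, its carbonyl oxygen and O1. In both members two bonds break, C8-C10 and C9-O1, and no two atoms are bonded on the right-hand side that are unbonded on the left-hand side. O1-C10 rises to a double bond. C8-C5, C8-C6, C3-C9 and C9-C7, single bonds on the left-hand side, gain double-bond character in the benzene ring. C7 belongs to neither broken bond; on the left-hand side its group sits next to C9, the atom that loses O1. On the right-hand side the group stands on the ring carbon C7, between C9 and the methyl-bearing C6, para to C5.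

A reaction energy is, for both members, the difference between the separate, relaxed molecules of the two sides, left-hand side subtracted from right-hand side; the same structures, those optimised in the gas phase, are used in both media; neither the kind of energy nor the level changes: each number is an electronic reaction energy at B3LYP-D3(BJ)/def2-SVP; a difference of 1.0 kcal/mol or less is too close to call; above that, the lower reaction energy is the more negative or less positive one.

For the reaction energy in the gas phase the calculation returns -43.3 kcal/mol for the bromo member and -45.6 kcal/mol for the methoxy member; the difference comes to 2.3 kcal/mol, and the lower value belongs to the methoxy member.

In a conductor-like polarizable continuum model of toluene the bromo member shows a reaction energy of -42.0 kcal/mol, the methoxy member one of -44.1 kcal/mol; the two differ by 2.1 kcal/mol, with the methoxy member the lower.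

On paper, the methoxy member's reaction forwards and the bromo member's backwards add up to an exchange, whose energy is the methoxy member's reaction energy less the bromo member's.

The bromo member's reaction energy shifts by +1.3 kcal/mol between the gas phase and the conductor-like model of toluene; the methoxy member's shifts by +1.5 kcal/mol; the difference was -2.3 kcal/mol and becomes -2.1 kcal/mol: a change of 0.2 kcal/mol.

In this class, where 326 pairs of 245 reactions are counted, the median shift of a reaction energy is 1.6 kcal/mol in size, the median change of a difference 0.1 kcal/mol; eight in ten differences change by 0.3 kcal/mol or less; a lower member can be named in the gas phase in 247 pairs: in the conductor-like model of toluene the same member is lower in 239, the other in none, and the call is too close in 8; this pair is part of that count.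

For a pair of the class that was not counted, estimate the difference in the conductor-like model of toluene by the one in the gas phase; eight times out of ten the two lie within 0.3 kcal/mol; the lower member stays the lower in 239 of 247 pairs that can be ranked; for a single reaction energy the median shift is 1.6 kcal/mol, two times the difference's 0.1 kcal/mol or more; agreement between the two settings is counted; the accuracy of the continuum model is a separate matter.

Carried over unchanged, this pair's difference would be off by 0.2 kcal/mol, within the 0.3 kcal/mol allowed; the methoxy member stays the lower member, in the gas phase and in the conductor-like model of toluene.

How often such an estimate holds was counted on some computed cases of the class; for further cases it may hold less often.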